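`CC/[CH:6]=[N+:7](/C)[O-:5].CO/[CH:2]=[CH:4]/C>>CC[C@@H:6]1[N:7](C)[O:5][C@H:2](OC)[C@H:4]1C`

`CC/[CH:6]=[N+:7](/C)[O-:5].CC/[CH:2]=[CH:4]/C>>CC[C@@H:6]1[N:7](C)[O:5][C@H:2](CC)[C@H:4]1C`

The two reactions drawn here belong to one class: read from left to right, each is a 1,3-dipolar cycloaddition of a nitrone to an alkene.

Both reactions start from the same nitrone, and in both it reacts through the same atoms. In this molecule C6 carries an ethyl group and a hydrogen and is double-bonded to N7; N7 carries a methyl group and the positive formal charge; O5, bonded to N7, carries the negative formal charge. The partner in each case is an alkene with a double bond between C2 and C4, and C4 carries a methyl group and a hydrogen. Two bonds form in both reactions: C6-C4 and O5-C2. C6-N7 drops to a single bond, C4-C2 drops to a single bond, no bond breaks in the drawing, and the formal charges on N7 and O5 are gone from the product. The one group that is changed sits on C2, an atom that gains a bond: in the methoxy member C2 carries a methoxy group, joined through its oxygen, and in the ethyl member an ethyl group, joined through its carbon. Each product is a neutral, saturated five-membered ring with oxygen and nitrogen as neighbours. Around this ring the atoms run O5, N7, C6, C4, C2. N7 keeps its methyl group, C6 its ethyl group, C4 its methyl group, and C2 the group that names the member.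

Each structure is the one optimised at B3LYP-D3(BJ)/def2-SVP, whatever the level of its energy; gaps of 1.0 kcal/mol or less are left uncalled; for either member a barrier is the height above the separated molecules; electronic energy and the gas phase apply to every barrier here. At B3LYP-D3(BJ)/def2-SVP the calculation gives 8.6 kcal/mol for the methoxy member and 10.8 kcal/mol for the ethyl member; between the two lies a gap of 2.2 kcal/mol, the methoxy member being the lower. At ωB97M-V/def2-TZVP one finds a barrier of 14.1 kcal/mol for the methoxy member and of 16.3 kcal/mol for the ethyl member: the two lie 2.2 kcal/mol apart, and the methoxy member has the lower barrier. From B3LYP-D3(BJ)/def2-SVP to ωB97M-V/def2-TZVP the methoxy member's barrier moves by +5.5 kcal/mol and the ethyl member's by +5.5 kcal/mol: taken as the ethyl member's barrier less the methoxy member's, the gap is +2.2 kcal/mol before the change and after, the same to the tenth. For the 428 pairs counted in this class, which 543 reactions make up, a barrier's move has a median size of 5.4 kcal/mol, a gap's move one of 0.6 kcal/mol, and eight of ten gaps move by no more than 1.1 kcal/mol; 318 of the pairs have a gap that is called at B3LYP-D3(BJ)/def2-SVP: at ωB97M-V/def2-TZVP the order is kept in 277 of these, turned round in 1 and too close to call in 40; the class's count takes in this pair too. When a further pair of the class is taken up, carry the gap over from B3LYP-D3(BJ)/def2-SVP to ωB97M-V/def2-TZVP unchanged and allow 1.1 kcal/mol, which covers eight cases of ten; a single barrier is another matter: its median move, 5.4 kcal/mol, is at least twice the gap's, 0.6 kcal/mol; these numbers leave aside how near either level comes to the truth. The gap of this pair moves by 0.0 kcal/mol, which lies within the 1.1 kcal/mol that covers eight cases of ten; and the order stands: the lower barrier is the methoxy member's at B3LYP-D3(BJ)/def2-SVP and at ωB97M-V/def2-TZVP.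

How often such an estimate holds was counted on some computed cases of the class; for further cases it may hold less often.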